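Start at the reactant end of the path, where the drawn structures are all there is to go on, and ask what each of them actually says. The reaction as drawn is `Fc1ccc[n:8][c:7]1[N:1]=[N+:5]=[N-:4]>>Fc1ccc[n:8]2[n:4][n:5][n:1][c:7]12`. As drawn, from left to right, this step is an azide-tetrazole ring closure.

The reactant carries a six-membered ring with one nitrogen in it. N8 is that ring nitrogen and C7 is its neighbour. C7 bears the azide chain, whose atoms run N1, N5, N4, with the formal plus charge on N5 and the formal minus charge on N4. On its other side C7 has the ring carbon that bears the fluorine. The product has a second ring, of five atoms, fused to the first. Reading round that ring gives N8, N4, N5, N1 and C7, so the end of the chain is now bonded to the ring nitrogen. N8-N4 is the one new bond, and no bond breaks.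

A sceptic stops there: has the drawing named every bond that changes? Two further bonds belong to the list. The bond orders are of Wiberg's kind, in the IAO basis and the charges are IAO charges. By these computed bond orders, C7-N1 gains order and N5-N4 loses order.

The drawing leaves open everything that has to be known next. How high is the barrier? Where on the path does the transition state lie? Do the bonds change in one go or in stages? What separates the two ends of the path in energy?

Each answer needs an energy, and an energy needs a convention: the level is B3LYP-D3(BJ)/def2-SVP in the gas phase and the energies are given in electronic energy, unless something else is named; a barrier is counted from the minimum at the reactant end of the path.

The thing to watch is the gap between N8 and N4, the two atoms of the new bond. At 23% of the stretch of the path in which the bonds change the electronic energy at B3LYP-D3(BJ)/def2-SVP in the gas phase is 18.6 kcal/mol above the minimum at the reactant end of the path, with N8-N4 at 2.24 Å (bond order 0.21).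

The sceptic's next demand concerns the summit of the path. How high is the barrier, asked of two methods? The calculation finds a 21.1 kcal/mol barrier in electronic energy above the minimum at the reactant end of the path at B3LYP-D3(BJ)/def2-SVP in the gas phase. A second method on the same geometry has a 20.4 kcal/mol barrier in electronic energy above the minimum at the reactant end of the path at ωB97M-V/def2-TZVP//B3LYP-D3(BJ)/def2-SVP in the gas phase.

Where on the path does this summit stand? The transition state lies at 49% of the stretch of the path in which the bonds change. How does that place read in terms of the bond changes? Judged by how far the bond changes have come, the transition state is early. And the new bond by itself: where along the stretch does it stand at the middle of its change? N8-N4 reaches half of its change at 61% of the stretch of the path in which the bonds change. Does the path break into stages? Along the path the bonds change in one stage.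

Now look once more at the gap between N8 and N4, on the product side of the summit. At 95% of the stretch of the path in which the bonds change the electronic energy at B3LYP-D3(BJ)/def2-SVP in the gas phase is 7.4 kcal/mol above the minimum at the reactant end of the path, with N8-N4 at 1.46 Å (bond order 1.07). At 95% of that stretch the path is not yet at its end: the energy there lies 5.0 kcal/mol above the minimum at the product end of the path. The step has a 2.4 kcal/mol reaction energy in electronic energy between the minima at the two ends of the path at B3LYP-D3(BJ)/def2-SVP in the gas phase. With the geometries unchanged, a better level, ωB97M-V/def2-TZVP, gives this step a reaction energy of -3.5 kcal/mol. In electronic energy the step is therefore downhill, not uphill.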